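How high is the climb in the step `COC(=O)/C(=C/c1c(-c2ccccc2)nnc(OC[CH:9]=[CH2:6])[c:3]1)C(C)=O>>COC(=O)/C(=C/c1c(-c2ccccc2)nnc2[c:3]1[CH2:6][CH:9]CO2)C(C)=O`? The reaction is a six-membered ring closure by an aryl radical on an allyl group. The reactant carries its radical centre on the ring carbon C3. One neighbour of C3 holds the oxygen of the allyl ether, and the other neighbour holds the side chain with the methyl ester and the acetyl group. The rest of the ring is two nitrogens and a carbon bearing a phenyl group. In the allyl group, C6 is the terminal methylene and C9 the inner carbon. The one bond that forms is C6-C3. No bond breaks as drawn, and C6-C9 becomes single. In the product the radical centre is C9. The new ring of the product has six members and contains the ether oxygen.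

How near do C6 and C3 stand at the saddle point, and how much has C6-C9 stretched there? In the calculation, the allyl double bond shows a C6-C9 length of 1.32 Å at the reactant end of the path. Next comes C6-C3 at 2.32 Å in the transition structure, alongside C6-C9 at 1.35 Å in the transition structure. The finished ring has C6-C3 measuring 1.51 Å at the product end of the path and C6-C9 at 1.48 Å at the product end of the path.

What does it cost to reach that transition state? A neural network potential named OrbMol v2 yielded the energies and geometries. For the energies, numbers mean gas-phase electronic energy, measured from the path's first minimum. Ring closure here faces a barrier that comes to 6.0 kcal/mol. The step closes with a -37.2 kcal/mol reaction energy from one end of the path to the other. The path was followed from a single initial conformer. The potential imitates ωB97M-V in def2-TZVPD.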